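The diene `[CH2:5]=[CH:3][C:9](=[CH2:8])C#N` carries a cyano group on C9, one of its two inner carbons; the other inner carbon, C3, bears only hydrogen, and both ends, C5 and C8, are methylene ends. The alkene `C/[CH:4]=[CH:6]/C#N` has a methyl group on C4 and a cyano group on C6, on opposite sides of the double bond.

Which bonds must change? The product `C[C@H:4]1[CH2:5][CH:3]=[C:9](C#N)[CH2:8][C@@H:6]1C#N` is a cyclohexene, so each end of the diene is joined to one carbon of the alkene. C5-C4 forms and C8-C6 forms. C5-C3, C9-C8 and C4-C6 each drop to a single bond, and C3-C9 rises to a double bond. With these labels the whole step is `N#C[C:9]([CH:3]=[CH2:5])=[CH2:8].C/[CH:4]=[CH:6]/C#N>>C[C@H:4]1[CH2:5][CH:3]=[C:9](C#N)[CH2:8][C@@H:6]1C#N`.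

What is the shape of the saddle point? The reacting atoms form a ring of six atoms there, and the approach is endo. The cyano-bearing carbon C6 is joined to C8, the methylene end next to the cyano-bearing C9, while the methyl-bearing C4 is joined to C5.

How high is the barrier, and how does the number depend on the level at which it is evaluated? The saddle point and the minima on both sides were optimised at B3LYP-D3(BJ)/def2-SVP; the other levels are single points on those geometries. As for the convention, the level is B3LYP-D3(BJ)/def2-SVP in the gas phase and the energies are given in electronic energy, unless something else is named; a barrier is counted from the separated molecules.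

What happens on going to the level whose name differs from the geometry's own only by the missing dispersion label? Set against B3LYP-D3(BJ)/def2-SVP, B3LYP/def2-SVP//B3LYP-D3(BJ)/def2-SVP raises the barrier, counted from the separated molecules, by 10.0 kcal/mol, both in electronic energy in the gas phase.

And on going to the level with another functional and another basis set in its name? Set against B3LYP-D3(BJ)/def2-SVP, PBE0-D3(BJ)/def2-TZVP//B3LYP-D3(BJ)/def2-SVP moves the barrier, counted from the separated molecules, by 0.8 kcal/mol, which counts as about the same, both in electronic energy in the gas phase.

What are the barriers themselves? In the calculation, on the geometries optimised at B3LYP-D3(BJ)/def2-SVP, the saddle point's and those of the minima on both sides, the barrier in electronic energy above the separated molecules in the gas phase comes to 16.4 kcal/mol at B3LYP-D3(BJ)/def2-SVP, 26.4 kcal/mol at B3LYP/def2-SVP and 17.2 kcal/mol at PBE0-D3(BJ)/def2-TZVP.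

How does the energy of the cyclohexene compare with that of the two starting molecules? At the geometry's own level the calculation gives a reaction energy of -44.8 kcal/mol in electronic energy between the separate, relaxed molecules of the two sides at B3LYP-D3(BJ)/def2-SVP in the gas phase. The second level yields a reaction energy of -37.0 kcal/mol in electronic energy between the separate, relaxed molecules of the two sides at B3LYP/def2-SVP//B3LYP-D3(BJ)/def2-SVP in the gas phase. The third level comes to a reaction energy of -49.6 kcal/mol in electronic energy between the separate, relaxed molecules of the two sides at PBE0-D3(BJ)/def2-TZVP//B3LYP-D3(BJ)/def2-SVP in the gas phase.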